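Groups at the reacting atoms, as drawn in `C[C@@]1(C(F)(F)F)C[C@H:4]2[C:5](=O)[O:2][C@@H:3]1[CH:9]=[CH:1]2>>O=[C:5]=[O:2].C[C@@]1(C(F)(F)F)C[CH:4]=[CH:1][CH:9]=[CH:3]1`: bridgehead C3 carries O2, one hydrogen, the alkene carbon C9 and the ring carbon bearing a methyl and a trifluoromethyl group; bridgehead C4 carries the carbonyl carbon C5, one hydrogen, the alkene carbon C1 and a ring methylene. The step drawn here, read from left to right, is a retro-Diels-Alder loss of carbon dioxide from the bicyclic adduct of a 2-pyrone and an alkene. Left side, one molecule: `C[C@@]1(C(F)(F)F)C[C@@H:4]2[CH:1]=[CH:9][C@H:3]1[O:2][C:5]2=O`, with three two-atom bridges between C3 and C4, namely the ester link O2-C5, the alkene C1-C9, and the saturated pair of methylene and substituted carbon. Right side, two molecules. One is carbon dioxide, `O=[C:5]=[O:2]`, made of C5, O2 and the old carbonyl oxygen. The other is `C[C@]1(C(F)(F)F)[CH:3]=[CH:9][CH:1]=[CH:4]C1`, a cyclohexadiene with a six-membered carbon ring. Its alkene units lie at C4-C1 and C9-C3, with the methylene on C4 and the methyl and trifluoromethyl carbon on C3. Note the bond changes: C4-C5 breaks and C3-O2 breaks, cutting the ester bridge out at both ends. C4-C1 rises to a double bond, C9-C3 rises to a double bond, and C1-C9 drops to a single bond. O2-C5 rises to a double bond too. C3 and C4 are drawn as stereocentres on the left and as alkene carbons on the right. All energies are electronic energies in the gas phase; by reaction energy is meant the difference between the separate, relaxed molecules of the two sides; the geometries come from B3LYP-D3(BJ)/def2-SVP and stay the same at both levels. At B3LYP-D3(BJ)/def2-SVP this step's reaction energy is -5.4 kcal/mol; at ωB97M-V/def2-TZVP it is -4.3 kcal/mol: a shift of +1.1 kcal/mol. In this class, with 384 steps counted, the median shift is +1.5 kcal/mol and eight of ten fall between +0.7 kcal/mol and +2.7 kcal/mol; among those counted, this step lies inside that span. With a further step of this class in hand, add 1.5 kcal/mol to its reaction energy at B3LYP-D3(BJ)/def2-SVP to estimate the one at ωB97M-V/def2-TZVP; 1.2 kcal/mol is the margin, as far as that span reaches from the median; the margin is on the shift between the two levels alone, not on how accurate either level is. For this step the rule yields -5.4 kcal/mol plus 1.5 kcal/mol, that is -3.9 kcal/mol; the value computed at ωB97M-V/def2-TZVP is -4.3 kcal/mol, a gap of 0.4 kcal/mol, inside the margin.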